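`OC/[C:5](=[CH:7]\COC[CH:1]=[CH2:4])[CH:9]=[CH2:8]`

I look at the groups first. C5 carries a hydroxymethyl group. C7 carries the ether tether, a methylene, an oxygen and a methylene that run on to C1. C1 and C4 are the two carbons of a terminal alkene. Here is the step as drawn: `OC/[C:5](=[CH:7]\COC[CH:1]=[CH2:4])[CH:9]=[CH2:8]>>OC[C:5]1=[CH:9][CH2:8][CH2:4][C@@H:1]2COC[C@@H:7]21`. Two bonds form, C7-C1 and C8-C4. C5-C9 rises to a double bond, and C5-C7, C8-C9 and C1-C4 drop to single bonds. The product as drawn has a six-membered all-carbon ring fused to a five-membered ring that holds the oxygen.

The step drawn here, read from left to right, is an intramolecular Diels-Alder reaction.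

The forecaster reasoned that the alkene was unactivated and that the two substituents were weak donors. It reasoned that no strong polarization should lower the barrier. It expected the growing five-membered ring to raise the barrier slightly. The forecaster reasoned that two pi bonds would become two sigma bonds and that the step should be strongly exothermic. It judged that the fused product should carry only a small penalty from its five-membered ring.

Now I commit to the calculation. One convention comes next: energies are given in electronic energy at ωB97M-V/def2-TZVP//B3LYP-D3(BJ)/def2-SVP in the gas phase and a barrier is counted from the reactant at its lowest located minimum, unless something else is named. The calculation gives a 23.4 kcal/mol barrier in electronic energy above the reactant at its lowest located minimum at ωB97M-V/def2-TZVP//B3LYP-D3(BJ)/def2-SVP in the gas phase. The blind forecast of 24.0 kcal/mol for the barrier in electronic energy above the reactant at its lowest located minimum at ωB97M-V/def2-TZVP//B3LYP-D3(BJ)/def2-SVP in the gas phase lies 0.6 kcal/mol over the calculated value and counts as a hit.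

That bare electronic value is my start. With zero-point energy I have a 24.1 kcal/mol barrier in electronic energy with zero-point energy above the reactant at its lowest located minimum at ωB97M-V/def2-TZVP//B3LYP-D3(BJ)/def2-SVP in the gas phase. Enthalpy brings a 22.8 kcal/mol barrier in enthalpy above the reactant at its lowest located minimum at ωB97M-V/def2-TZVP//B3LYP-D3(BJ)/def2-SVP in the gas phase. The next rung is a 27.0 kcal/mol barrier in free energy (harmonic, 1 atm) above the reactant at its lowest located minimum at ωB97M-V/def2-TZVP//B3LYP-D3(BJ)/def2-SVP in the gas phase. The low modes after Grimme give a 26.0 kcal/mol barrier in free energy (low modes after Grimme, 1 atm) above the reactant at its lowest located minimum at ωB97M-V/def2-TZVP//B3LYP-D3(BJ)/def2-SVP in the gas phase.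

One term needs saying. A standard state is the fixed pressure or concentration at which each species is taken to stand when its free energy is quoted; for a dissolved species it is a concentration. On the concentration scale I write a 27.0 kcal/mol barrier in free energy (harmonic, 1 M) above the reactant at its lowest located minimum at ωB97M-V/def2-TZVP//B3LYP-D3(BJ)/def2-SVP in the gas phase.

Now I keep the geometries and change the level. On the geometries optimised at B3LYP-D3(BJ)/def2-SVP, the saddle point's and those of the minima on both sides, the barrier in electronic energy above the reactant at its lowest located minimum in the gas phase comes to 18.5 kcal/mol at B3LYP-D3(BJ)/def2-SVP, 22.4 kcal/mol at M06-2X/6-311+G(d,p), 23.1 kcal/mol at M06-2X/def2-TZVP, 24.1 kcal/mol at ωB97X-D/6-311+G(d,p) and 23.4 kcal/mol at ωB97M-V/def2-TZVP.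

Continuum solvent comes last. The barrier, counted from the reactant at its lowest located minimum, moves by 0.3 kcal/mol on the way from the gas phase into the SMD (solvation model based on density) continuum model of acetonitrile, at B3LYP-D3(BJ)/def2-SVP, in electronic energy: the two values count as about the same.

Where does the step lead? I note a reaction energy of -40.9 kcal/mol in electronic energy between the minima at the two ends of the path at ωB97M-V/def2-TZVP//B3LYP-D3(BJ)/def2-SVP in the gas phase. The blind forecast of -38.0 kcal/mol for the reaction energy in electronic energy between the reactant and the product, each at its lowest located minimum at ωB97M-V/def2-TZVP//B3LYP-D3(BJ)/def2-SVP in the gas phase lies 5.1 kcal/mol over the calculated value.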